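The forecaster could see the two drawn molecules, the product, the list of bonds that change and the exo, six-atom ring at the transition state; it saw no energy, no length and no charge. The whole step is `CO[C:8]1=[CH:6][CH:4]=[CH:1]C1.N#C[CH:2]=[CH2:7]>>CO[C@@:8]12C[C@@H:1]([CH:4]=[CH:6]1)[CH2:7][C@@H:2]2C#N`. To fix the names, partner A is `CO[C:8]1=[CH:6][CH:4]=[CH:1]C1`, which bears C1, C4, C6 and C8, and partner B is `[CH2:7]=[CH:2]C#N`, which bears C2 and C7. In partner A the methoxy group stands on C8, at one end of the four-carbon chain that runs through C6 and C4 to C1. In partner B the cyano group stands on C2, and C7 is the methylene end. Two new bonds are drawn in the product: C8-C2 forms and C1-C7 forms, so a bicyclic skeleton closes.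

The forecaster reasoned that the methoxy group would push electron density toward the opposite chain end, C1. It reasoned that the cyano group would leave C7 as the receptive carbon of the alkene. From this the forecaster expected C1-C7 to be the tighter contact at the transition state, and it expected C8-C2 to stay further apart. The matched pairing of the two substituents should, in the forecaster's view, bring the barrier down relative to an unsubstituted pair. The forecaster also thought that the step would release a good deal of energy, so it expected a transition state that comes early, with both new bonds still long.

Now to the optimised saddle point, beginning with its geometry. At the substituted ends the structure shows a C8-C2 distance of 2.59 Å at the transition state. On that contact, the forecast of 2.50 Å for C8-C2 was 0.09 Å too short, which counts as a hit. The other pair of carbons stands at a C1-C7 distance of 2.00 Å. The forecast of 2.15 Å for C1-C7 was 0.15 Å too long, which counts as a hit.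

How far have the bonds come by then? For what these quantities mean, the charges are IAO charges and the bond orders are of Wiberg's kind, in the IAO basis, at B3LYP-D3(BJ)/def2-SVP. By that count, C8-C2 has made 21% of its change in bond order at the transition state, and C1-C7 has made 52% of its change in bond order. Across the pair, on average the two forming bonds stand at 36% of their change in bond order. As to where the saddle point lies on the path, the blind forecast that the transition state would be early holds: the transition state is early.

Electrons move between the partners as well: partner A has given up 0.24 e of charge at the transition state.

What remains is the height of the climb. As a convention, what follows is electronic energy at ωB97M-V/def2-TZVP on geometries from B3LYP-D3(BJ)/def2-SVP in the gas phase wherever nothing else is named, with each barrier counted from the separated molecules. The path computed for this step runs through the exo saddle point, though the endo one is lower in energy. On the geometry method alone, the 15.0 kcal/mol of electronic energy to distort partner A, the 10.6 kcal/mol of electronic energy to distort partner B and the electronic interaction energy of -18.9 kcal/mol between them add up to the barrier of 6.7 kcal/mol in electronic energy above the separated molecules at B3LYP-D3(BJ)/def2-SVP in the gas phase. The overall change from reactants to product is a reaction energy in electronic energy between the separate, relaxed molecules of the two sides at ωB97M-V/def2-TZVP//B3LYP-D3(BJ)/def2-SVP in the gas phase that comes to -28.1 kcal/mol. With the refined energies the calculation arrives at a 12.8 kcal/mol barrier in electronic energy above the separated molecules at ωB97M-V/def2-TZVP//B3LYP-D3(BJ)/def2-SVP in the gas phase. For this last item, the blind forecast of 14.5 kcal/mol for the barrier in electronic energy above the separated molecules at ωB97M-V/def2-TZVP//B3LYP-D3(BJ)/def2-SVP in the gas phase was 1.7 kcal/mol too high, which counts as a hit.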